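`C([C@:1]1(C(=O)N(C(=O)O1)[C@H](C)c1ccccc1)[C:3]([NH:2][c:5]1[cH:4]cc(F)cc1)=[O:7])c1ccccc1`

On the carbon end of C3-N2 sit the carbonyl oxygen O7 and the quaternary carbon C1; on the nitrogen end sit H2 and C5, the ipso carbon of an aryl ring with fluorine opposite C5. C1 also carries a benzyl arm and belongs to a ring of nitrogen, oxygen and two carbonyl carbons, and that ring nitrogen bears a phenylethyl group. The whole molecule: `C([C@:1]1(C(=O)N(C(=O)O1)[C@H](C)c1ccccc1)[C:3]([NH:2][c:5]1[cH:4]cc(F)cc1)=[O:7])c1ccccc1`. The moving part is C3-N2. No bond forms or breaks: this is a turn around the carbon-nitrogen bond of an N-aryl amide. The side of O7 is held by C5 in the form it leaves and by H2 in the form it reaches. The neural network potential OrbMol v2 produced both energies and geometries.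

Working from the drawing alone, the forecaster took the start for the ordinary secondary amide arrangement, with the fluoroaryl ring lying beside O7 and in line with the amide, the hydrogen on C4 touching O7, and H2 pointing at the crowded C1, where it could reach the ring oxygens weakly. In the end form the aryl ring had to face C1, with its benzyl arm and dione ring, and twist out of plane, which lost conjugation and that hydrogen contact and added strain, so the end looked clearly uphill, by a wider margin than for a simple anilide. At the saddle the forecaster pictured the nitrogen lone pair leaving the carbonyl pi system and the nitrogen pyramidalising, with amide resonance lost but partly offset by the lone pair still interacting with the aryl ring. An anilide nitrogen already donated less to the carbonyl, which pointed to a lower barrier than in alkyl amides. The electron-poor acyl group, with an oxygen and a carbonyl on C1, pushed the barrier up a little, and the crowding around C1 added some ground-state strain. Last, C3-N2 was pictured stretching at the saddle toward a single-bond length.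

Barriers count from the first minimum, in gas-phase electronic energy. The computation yields a climb of 14.8 kcal/mol to the saddle point and 16.2 kcal/mol for the reverse step. The barrier is that of a single initial conformer. The second minimum sits 1.4 kcal/mol below the first. The potential mimics ωB97M-V/def2-TZVPD.

Now the geometry, starting with the bond that turns. C3-N2 is 1.36 Å in the form it leaves, 1.44 Å at the saddle and 1.36 Å in the form it reaches. Next come the torsions, the best way to track who swings past whom. In the form it leaves the torsion angle O7-C3-N2-H2 is about 175°, at the transition state 61°, in the form it reaches about 0°. At the transition state the torsion angle O7-C3-N2-C5 comes to -70°; it is about 5° in the form it leaves and about 170° in the form it reaches. At the saddle point C5 and H2 straddle the carbonyl plane and lean toward O7. Then the nitrogen itself. The total of the bond angles around N2 is 360° in the form it leaves, about 340° at the saddle point and 359° in the form it reaches. Just one of the two ways over the top was followed. Over to the neighbours on the carbon end. C3-C1 measures 1.53 Å at the saddle point, against 1.55 Å in the form it leaves and 1.54 Å in the form it reaches. C3-O7 reads 1.19 Å at the saddle, against 1.21 Å in the form it leaves and 1.21 Å in the form it reaches. N2-C5 turns as well on the way: the departure from flat about N2-C5 passes from about 20° through about 25° at the saddle to about 90°.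

Time to score the forecast. For the barrier the guess was 17.0 kcal/mol, 2.2 kcal/mol too high. The guess of 6.0 kcal/mol for the end minus the start was 7.4 kcal/mol too high. The guess of 1.44 Å for the axis at the transition state met the computed value.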